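`C1CC([B:6](C2CCC2)[CH2:5][C:8]#[N:4])C1`

Boron B6 in the reactant carries two cyclobutyl rings and the methylene carbon C5, and C5 carries in turn the cyano group, with C8 triple-bonded to N4. As drawn, the reaction is `C1CC([B:6](C2CCC2)[CH2:5][C:8]#[N:4])C1>>C1CC([B:6](C2CCC2)[N:4]=[C:8]=[CH2:5])C1`. The B6-C5 bond breaks and a new B6-N4 bond forms. In the same step, C5-C8 rises to a double bond and C8-N4 drops to a double bond. As drawn, from left to right, this step is a 1,3 shift of boron from carbon to nitrogen in alpha-boryl nitriles.

From these structures one would expect the empty p orbital on B6 to accept electron density from the nitrile pi system as the bond to C5 dissolves. The forecaster reasoned that the nitrile would have to bend for boron to reach nitrogen while still holding C5, and that this should make the shift costly. The polarity of the nitrile and the acceptor strength of boron should nevertheless keep the climb below that of a thermal bond homolysis. The cumulated skeleton of the product was expected to cost energy relative to the nitrile. The forecaster argued that the new bond to nitrogen, with lone-pair donation into the boron p orbital, would outweigh that cost, so that the step should release energy.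

How high is the climb? Here the level is ωB97M-V/def2-TZVP//B3LYP-D3(BJ)/def2-SVP in the gas phase, energies are told in electronic energy and a barrier is measured from the reactant at its lowest located minimum, save where something else is named. The calculation gives a 27.3 kcal/mol barrier in electronic energy above the reactant at its lowest located minimum at ωB97M-V/def2-TZVP//B3LYP-D3(BJ)/def2-SVP in the gas phase. The blind forecast of 22.0 kcal/mol for the barrier in electronic energy above the reactant at its lowest located minimum at ωB97M-V/def2-TZVP//B3LYP-D3(BJ)/def2-SVP in the gas phase came out 5.3 kcal/mol too low.

That figure is only the first of several kinds of energy. Zero-point energy is the vibrational energy that a molecule keeps even in its lowest state. With this term included, the saddle point stands at a 26.9 kcal/mol barrier in electronic energy with zero-point energy above the reactant at its lowest located minimum at ωB97M-V/def2-TZVP//B3LYP-D3(BJ)/def2-SVP in the gas phase. Next comes a 26.2 kcal/mol barrier in enthalpy above the reactant at its lowest located minimum at ωB97M-V/def2-TZVP//B3LYP-D3(BJ)/def2-SVP in the gas phase. Free energy brings a 28.6 kcal/mol barrier in free energy (harmonic, 1 atm) above the reactant at its lowest located minimum at ωB97M-V/def2-TZVP//B3LYP-D3(BJ)/def2-SVP in the gas phase. The treatment of the low modes and the other standard state lead to a 28.0 kcal/mol barrier in free energy (low modes after Grimme, 1 M) above the reactant at its lowest located minimum at ωB97M-V/def2-TZVP//B3LYP-D3(BJ)/def2-SVP in the gas phase.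

The method can be varied as well, with the structures left untouched. Keeping the structures of the saddle point and of the minima on both sides as B3LYP-D3(BJ)/def2-SVP gave them, the barrier in electronic energy above the reactant at its lowest located minimum in the gas phase is 27.1 kcal/mol at B3LYP-D3(BJ)/def2-SVP, 26.2 kcal/mol at M06-2X/def2-TZVP, 27.7 kcal/mol at ωB97X-D/def2-SVP, 29.0 kcal/mol at ωB97X-D/def2-TZVP and 27.3 kcal/mol at ωB97M-V/def2-TZVP. With B3LYP-D3(BJ)/def2-SVP as the reference, ωB97X-D/def2-TZVP//B3LYP-D3(BJ)/def2-SVP gives a barrier, counted from the reactant at its lowest located minimum, that is 1.9 kcal/mol higher, in electronic energy in the gas phase.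

The continuum treatments of solvent come last. Going from the gas phase to the SMD (solvation model based on density) continuum model of toluene at B3LYP-D3(BJ)/def2-SVP, in electronic energy, raises the barrier, counted from the reactant at its lowest located minimum, by 1.4 kcal/mol. Going from the gas phase to the SMD (solvation model based on density) continuum model of acetonitrile at B3LYP-D3(BJ)/def2-SVP, in electronic energy, raises the barrier, counted from the reactant at its lowest located minimum, by 3.2 kcal/mol.

There remains the place where the step leads. The path ends on a 0.6 kcal/mol reaction energy in electronic energy between the minima at the two ends of the path at ωB97M-V/def2-TZVP//B3LYP-D3(BJ)/def2-SVP in the gas phase. The calculation also reports a 1.8 kcal/mol reaction energy in electronic energy between the reactant and the product, each at its lowest located minimum at ωB97M-V/def2-TZVP//B3LYP-D3(BJ)/def2-SVP in the gas phase. The blind forecast of -6.0 kcal/mol for the reaction energy in electronic energy between the reactant and the product, each at its lowest located minimum at ωB97M-V/def2-TZVP//B3LYP-D3(BJ)/def2-SVP in the gas phase came out 7.8 kcal/mol too low.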